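Which bonds change, and between which labelled atoms, in the step `C[C:9]1(C)[CH:2]=[CH:6][CH:7]=[C:8](c2ccccn2)[S:4]1>>C[C:9](C)=[CH:2]/[CH:6]=[CH:7]\[C:8](c1ccccn1)=[S:4]`? Two methyl groups sit on C9, and a pyridine ring sits on C8, joined through the carbon next to its nitrogen. The step drawn here, read from left to right, is a six-electron ring opening of a 2H-thiopyran, in which the bond from sulfur to the saturated ring carbon breaks, to an open-chain thiocarbonyl compound with a cis middle double bond. The reactant `C[C:9]1(C)[CH:2]=[CH:6][CH:7]=[C:8](c2ccccn2)[S:4]1` is a six-membered ring with one sulfur atom and two double bonds. In this ring S4 carries two single bonds, one to C8 and one to C9, and the double bonds are C2-C6 and C7-C8. The product `C[C:9](C)=[CH:2]/[CH:6]=[CH:7]\[C:8](c1ccccn1)=[S:4]` is an open chain running from S4 to C9, with double and single bonds alternating along it. S4-C9 breaks, and it is the one bond drawn as gone; the product side shows no bond between atoms that were unbonded in the reactant. S4-C8 rises to a double bond, C9-C2 rises to a double bond, and C6-C7 rises to a double bond. C2-C6 drops to a single bond, and C7-C8 drops to a single bond. C8, with the pyridine ring on it, is now the thiocarbonyl carbon, and S4 is one end of the chain. At the other end stands C9, now a doubly bonded carbon. A single level serves throughout, B3LYP-D3(BJ)/def2-SVP in the gas phase, for geometries and harmonic frequencies too; throughout this class one molecule becomes another; for both reaction energies the reactant side's energy is taken off the product side's: a difference between the reactant and the product, each at its lowest located minimum. This step's reaction energy is 12.8 kcal/mol in electronic energy and 12.0 kcal/mol with zero-point energy: a correction of -0.8 kcal/mol. With the count of molecules unchanged no vibration is won from free motion or lost to it; each vibration holds zero-point energy even at absolute zero, and the correction comes from how stiff the vibrations are on either side. Class aside, over 14,077 computed steps in which one molecule becomes another, none larger than 26 non-hydrogen atoms, the correction has a median of 0.0 kcal/mol, and four in five lie between -0.9 kcal/mol and +1.8 kcal/mol; a step of an unknown class can go by its electronic reaction energy alone, give or take 1.8 kcal/mol. In this class by itself 290 steps are counted: a median correction of -1.0 kcal/mol, with four in five from -1.2 kcal/mol to -0.8 kcal/mol; this step lies at the upper end of that range. The finer rule puts the reaction energy with zero-point energy of a further step of the class at its electronic reaction energy less 1.0 kcal/mol, margin 0.2 kcal/mol (how far that range reaches from its median); the two margins come from how far the corrections scatter; the error of the level itself is in neither. Here the rule by the count of molecules leaves 12.8 kcal/mol as it stands, and the calculation gives 12.0 kcal/mol: a gap of 0.8 kcal/mol, inside that rule's margin of 1.8 kcal/mol. By the class's median, 12.8 kcal/mol less 1.0 kcal/mol, the estimate for this step is 11.8 kcal/mol: a gap of 0.2 kcal/mol to the computed 12.0 kcal/mol, inside the class's margin of 0.2 kcal/mol; of the two the class's rule lands nearer. On the same geometries the more reliable ωB97M-V/def2-TZVP gives this step an electronic reaction energy of +20.3 kcal/mol.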